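The bonds to be made and broken stand in the labelled drawing `C[Si](C)(C)Cc1cn[c:3]([N:6]=[N+:7]=[N-:9])[n:5]c1>>C[Si](C)(C)Cc1cn[c:3]2[n:6][n:7][n:9][n:5]2c1`. As drawn, from left to right, this step is an azide-tetrazole ring closure. The bond to be made is N5-N9, and none is broken. On the left stands an azide on a pyrimidine: a six-membered ring with two nitrogens, N5 and one unlabelled atom, flanking C3. C3 bears the azido chain of N6, N7 and N9, with a formal positive charge on N7 and a formal negative charge on N9. The ring carbon opposite C3 carries a trimethylsilylmethyl group. On the right stands a fused bicycle with no formal charges: the six-membered ring shares the atoms C3 and N5 with a tetrazole, a five-membered ring of C3, N6, N7, N9 and N5. N5 has two neighbours in the azide and three in the product: C3, N9 and a ring carbon. N9, a terminal atom on the left, is bonded to N7 and N5 on the right. C3-N6, a single bond in the azide, gains double-bond character. N7-N9, drawn double in the azide, lies in the five-membered ring of the product. The energies are electronic, in the gas phase; each reaction energy is taken between the reactant and the product, each at its lowest located minimum; only the level of the energy changes: the geometries are those of B3LYP-D3(BJ)/def2-SVP. For this step the calculation gives a reaction energy of 2.0 kcal/mol at M06-2X/def2-TZVP and of -0.1 kcal/mol at ωB97M-V/def2-TZVP; that is a shift of -2.1 kcal/mol; the two levels give the reaction energy opposite signs. Among the 401 steps counted for this class, the median shift is -2.4 kcal/mol and eight of ten fall between -2.9 kcal/mol and -2.2 kcal/mol; this step is among those counted and lies over that span. As to a further step of the class, the estimate of the reaction energy at ωB97M-V/def2-TZVP is the value at M06-2X/def2-TZVP less 2.4 kcal/mol; the margin is 0.5 kcal/mol, that span's farthest reach from its median; the margin tells how well the one level can stand in for the other in this class, not how accurate either is. Applied to this step, the rule turns 2.0 kcal/mol into -0.4 kcal/mol (less 2.4 kcal/mol); the value computed at ωB97M-V/def2-TZVP is -0.1 kcal/mol; 0.3 kcal/mol apart, inside the margin; since the margin is the span's longer side, a step beyond the end nearer the median can still lie inside it.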